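Notes for later: one saddle point, and what "the barrier" of it means.

The drawing comes first: `C[C@H]1C[N:4]([Si:1](C)(C)C)[C:8]1=[O:5]>>C[C@H]1C[N:4]=[C:8]1[O:5][Si:1](C)(C)C`. The molecule on the left holds a four-membered ring. N4 and C8 are neighbours in that ring, and the other two ring members are a methylene carbon on N4 and a carbon on C8 that bears one methyl group. N4 carries Si1, the silicon of a trimethylsilyl group. C8 carries O5 as a carbonyl oxygen. N4 and O5 are both attached to C8, so the two sites flank one carbon.

On the right, Si1 sits on O5, and N4 keeps only its two ring bonds. The four-membered ring is still there, and the stereocentre stands as drawn on the left. Reading across the arrow, the Si1-O5 bond forms and the Si1-N4 bond breaks. N4-C8 rises to a double bond, and C8-O5 drops to a single bond.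

The step drawn here, read from left to right, is a 1,3-shift of a silyl group from nitrogen to oxygen.

Open questions for this step: how high is the saddle point, from which point is that height counted, how far does the number move between levels on fixed structures, and where does the step end?

Energies are given in electronic energy at ωB97M-V/def2-TZVP//B3LYP-D3(BJ)/def2-SVP in the gas phase, unless something else is named, and a barrier is counted from the reactant at its lowest located minimum. For this saddle point the calculation gives a barrier of 34.8 kcal/mol in electronic energy above the reactant at its lowest located minimum at ωB97M-V/def2-TZVP//B3LYP-D3(BJ)/def2-SVP in the gas phase.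

Now the starting point of the count. The path has a minimum of its own at the reactant end, and that minimum can serve as the zero. Counting from there, the calculation finds a barrier of 34.8 kcal/mol in electronic energy above the minimum at the reactant end of the path at ωB97M-V/def2-TZVP//B3LYP-D3(BJ)/def2-SVP in the gas phase.

Next, the level of theory. Keeping the structures of the saddle point and of the minima on both sides as B3LYP-D3(BJ)/def2-SVP gave them, the barrier in electronic energy above the reactant at its lowest located minimum in the gas phase is 38.8 kcal/mol at B3LYP-D3(BJ)/def2-SVP, 36.6 kcal/mol at B3LYP/6-31G(d), 35.8 kcal/mol at M06-2X/6-31G(d) and 34.8 kcal/mol at ωB97M-V/def2-TZVP. Seen as shifts, going from B3LYP-D3(BJ)/def2-SVP to B3LYP/6-31G(d)//B3LYP-D3(BJ)/def2-SVP, in electronic energy in the gas phase, lowers the barrier, counted from the reactant at its lowest located minimum, by 2.2 kcal/mol. In the same way, going from B3LYP-D3(BJ)/def2-SVP to M06-2X/6-31G(d)//B3LYP-D3(BJ)/def2-SVP, in electronic energy in the gas phase, lowers the barrier, counted from the reactant at its lowest located minimum, by 3.0 kcal/mol.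

Last question: where does the step lead, once Si1 has reached O5? The step has a 12.4 kcal/mol reaction energy in electronic energy between the minima at the two ends of the path at B3LYP-D3(BJ)/def2-SVP in the gas phase. It also has an 8.3 kcal/mol reaction energy in electronic energy between the minima at the two ends of the path at ωB97M-V/def2-TZVP//B3LYP-D3(BJ)/def2-SVP in the gas phase.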